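`C1CC1[C:7]#[N+:6][O-:8].CO[C:1]#[CH:5]>>CO[c:1]1[c:7](C2CC2)[n:6][o:8][cH:5]1`

`C1CC1[C:7]#[N+:6][O-:8].COC[C:1]#[CH:5]>>COC[c:1]1[c:7](C2CC2)[n:6][o:8][cH:5]1`

As drawn, from left to right, either reaction is a 1,3-dipolar cycloaddition of a nitrile oxide to an alkyne.

The nitrile oxide is the same in both reactions: a cyclopropyl ring stands on C7, C7 is triply bonded to the positively charged N6, and N6 is singly bonded to the negatively charged O8. The partner in both is a terminal alkyne, with a hydrogen on C5 and the substituent on C1. Two new bonds form, C7-C1 and O8-C5, and as drawn no bond breaks. C7-N6 drops to a double bond, and so does C1-C5. The one group that is changed stands on C1, an atom that takes on one of the new bonds. In the methoxy member, it is joined to C1 through its oxygen. In the methoxymethyl member, a methylene carbon stands between C1 and that oxygen. Each product is a neutral isoxazole, with a ring of five atoms running C1, C7, N6, O8, C5 and back to C1. In that ring, C7 carries the cyclopropyl group, C1 carries the changed group, and C5 carries its hydrogen.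

No structure is optimised anew for either level: the geometries are those of B3LYP-D3(BJ)/def2-SVP; all barriers here are electronic energies in the gas phase; at 1.0 kcal/mol or less a gap counts as too close to call; either member's barrier starts from the separated molecules.

For the methoxy member the barrier at B3LYP/def2-SVP is 16.3 kcal/mol, for the methoxymethyl member it is 16.0 kcal/mol, a gap of 0.3 kcal/mol: too close to call.

At B3LYP-D3(BJ)/def2-SVP, the methoxy member has a barrier of 10.8 kcal/mol and the methoxymethyl member one of 9.5 kcal/mol; the gap is 1.3 kcal/mol, and the lower barrier is the methoxymethyl member's.

With the change of level the methoxy member's barrier moves by -5.5 kcal/mol and the methoxymethyl member's by -6.5 kcal/mol: the gap (the methoxymethyl member's barrier less the methoxy member's) goes from -0.3 kcal/mol to -1.3 kcal/mol and so moves by 1.0 kcal/mol.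

Across 101 counted pairs of 82 reactions in this class, a gap moves by 0.5 kcal/mol in the median where a barrier moves by 6.1 kcal/mol (sizes alone), and by 1.0 kcal/mol or less in eight pairs of ten; where the gap is called at B3LYP/def2-SVP, in 51 pairs, the order holds at B3LYP-D3(BJ)/def2-SVP in 40, turns in none and is too close to call in 11; this pair is among those counted.

When a further pair of the class is taken up, carry the gap over from B3LYP/def2-SVP to B3LYP-D3(BJ)/def2-SVP unchanged and allow 1.0 kcal/mol, which covers eight cases of ten; against a gap's 0.5 kcal/mol, a barrier's own median move is 6.1 kcal/mol: twice as much or more; these numbers leave aside how near either level comes to the truth.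

This pair's gap moves by 1.0 kcal/mol, within the 1.0 kcal/mol that eight of ten keep; and an order that cannot be called at B3LYP/def2-SVP is called at B3LYP-D3(BJ)/def2-SVP: the lower barrier is the methoxymethyl member's.

How often such an estimate holds was counted on some computed cases of the class; for further cases it may hold less often.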